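How does the step `O=[C:2]=[C:6](F)F.CN(C)C(=O)[C:8]#[C:3]C(F)(F)F>>CN(C)C(=O)[C:8]1=[C:3](C(F)(F)F)[C:6](F)(F)[C:2]1=O` run, bond by bond, and how high is its barrier?

The answer opens with the frontier orbitals of the two molecules, where partner A is `O=[C:2]=[C:6](F)F`, which bears C2 and C6, and partner B is `CN(C)C(=O)[C:8]#[C:3]C(F)(F)F`, which bears C3 and C8. Partner A has the HOMO of partner A at -6.6 eV at B3LYP-D3(BJ)/def2-SVP and the LUMO of partner A at -2.8 eV at B3LYP-D3(BJ)/def2-SVP. Partner B has the HOMO of partner B at -7.2 eV at B3LYP-D3(BJ)/def2-SVP and the LUMO of partner B at -1.6 eV at B3LYP-D3(BJ)/def2-SVP. Which filled orbital faces the empty orbital of the other molecule across the narrower gap? The gap from the HOMO of partner A to the LUMO of partner B at B3LYP-D3(BJ)/def2-SVP, 5.0 eV, is larger than the gap from the HOMO of partner B to the LUMO of partner A at B3LYP-D3(BJ)/def2-SVP, 4.5 eV.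

The step drawn here, read from left to right, is a [2+2] cycloaddition of a ketene with an alkyne to a cyclobutenone.

The drawing fixes what has to change. Two bonds form, C6-C3 and C2-C8. C6-C2 drops to a single bond, and C8-C3 goes from a triple bond to a double bond. The product carries a four-membered ring. The four reacting atoms differ in what they carry: C2 bears the oxygen, C6 two fluorines, C3 the trifluoromethyl group and C8 the dimethylamide group. With ends so different, do the two new bonds take shape at one pace, or does one of them come on ahead?

The geometry of the transition state answers in lengths: C2-C8 at the transition state, 1.95 Å, is shorter than C6-C3, 2.72 Å. For comparison, the closed ring has C6-C3 at 1.52 Å at the product end of the path and C2-C8 at 1.51 Å. The motion across the saddle point carries the same question, and here the calculation finds a single imaginary frequency of 350i cm-1. Within that mode, of the stretching of the two forming bonds in the imaginary mode, C2-C8 makes up 96%.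

How far has each bond come? Here by bond order is meant the Wiberg bond order in the IAO basis, at B3LYP-D3(BJ)/def2-SVP. C6-C3 has made 11% of its change in bond order at the transition state, and C2-C8 has made 35% of its change in bond order. Along the path C2-C8 changes before C6-C3, and the path runs in two stages through a single transition state, with no minimum between them. Where on the path does this point lie? On average the two forming bonds stand at 23% of their change in bond order at the transition state, and the transition state is early.

Now the energies, for which the setting, unless another is named: electronic energy, ωB97M-V/def2-TZVP//B3LYP-D3(BJ)/def2-SVP, the gas phase, with a barrier measured from the separated molecules. What does it cost to bend each molecule into its transition-state shape? The electronic distortion energy of partner A at B3LYP-D3(BJ)/def2-SVP in the gas phase, 14.9 kcal/mol, is larger than that of partner B, 3.2 kcal/mol. What comes back from the contact between them enters the balance directly: the 14.9 kcal/mol of electronic energy to distort partner A, the 3.2 kcal/mol of electronic energy to distort partner B and the electronic interaction energy of -12.1 kcal/mol between them add up to the barrier of 6.0 kcal/mol in electronic energy above the separated molecules at B3LYP-D3(BJ)/def2-SVP in the gas phase.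

How high is the barrier at the upper level? The calculation gives a barrier of 11.6 kcal/mol above the separated molecules, in electronic energy at ωB97M-V/def2-TZVP//B3LYP-D3(BJ)/def2-SVP in the gas phase. Where does the step end? The ring closes with a reaction energy that comes to -72.8 kcal/mol between the separate, relaxed molecules of the two sides, in electronic energy at ωB97M-V/def2-TZVP//B3LYP-D3(BJ)/def2-SVP in the gas phase.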